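Let us put the two structures side by side and read them slowly. The starting molecule is `N=[C:5]=[C:4](N)C[C:9](=O)[OH:2]`. C5 is the middle carbon of a cumulated unit: a double bond to an imine nitrogen on one side and a double bond to C4 on the other. C4 carries an amino group and a methylene group, and that methylene leads on to C9, the carbon of a carboxylic acid. C9 holds a carbonyl oxygen and the hydroxyl oxygen O2.

The product is `[H]/N=[C:5](\[OH:2])[C:4]1(N)C[C:9]1=O`. Here C4, the methylene carbon and C9 make a three-membered ring, C9 keeps its carbonyl oxygen as a ring ketone, and the hydroxyl group now sits on C5, which still has its double bond to nitrogen.

So we can write down the changes. C9-C4 forms and closes the small ring. O2-C5 forms. C9-O2 breaks, which means the hydroxyl group travels as a whole from the acid carbon to the cumulated carbon. The double bond C4-C5 drops to a single bond. The reacting atoms C9, O2, C5 and C4 form a ring of four atoms at the transition state.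

What do we want to know? How high is the climb? Where on the path does the transition state lie? Does the ring-closing bond change along with the transfer of the hydroxyl group, or at another time?

Two conventions go on the board: the bond orders are of Wiberg's kind, in the IAO basis, and what follows is electronic energy at B3LYP-D3(BJ)/def2-SVP in the gas phase wherever nothing else is named, with each barrier counted from the minimum at the reactant end of the path.

We start with the location of the saddle point, and the calculation finds that the transition state lies at 43% of the stretch of the path in which the bonds change. For the climb up to it we get a barrier of 50.7 kcal/mol in electronic energy above the minimum at the reactant end of the path at B3LYP-D3(BJ)/def2-SVP in the gas phase. A single-point evaluation on the same geometry yields a barrier of 54.0 kcal/mol in electronic energy above the minimum at the reactant end of the path at ωB97M-V/def2-TZVP//B3LYP-D3(BJ)/def2-SVP in the gas phase.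

Now we walk along the path. Just past the top, the thing to look at is the hydroxyl oxygen between its two carbons, and the gap between C9 and C4 across the ring: 49% into the stretch of the path in which the bonds change, the electronic energy at B3LYP-D3(BJ)/def2-SVP in the gas phase stands at 50.1 kcal/mol above the minimum at the reactant end of the path; C9-C4 is 2.13 Å long (bond order 0.26), O2-C5 is 1.48 Å long (0.81), C9-O2 is 1.91 Å long (0.32).

That brings us to the question of sequence for the carbon-carbon bond, and computed bond orders tell us that along the path C9-C4 lags behind O2-C5. Set against the breaking bond, along the path C9-C4 lags behind C9-O2.

What remains is the product end of the stretch. There we look at how the three-membered ring stands and where O2 has settled: 99% into the stretch of the path in which the bonds change, the electronic energy at B3LYP-D3(BJ)/def2-SVP in the gas phase stands at 28.8 kcal/mol above the minimum at the reactant end of the path; C9-C4 is 1.63 Å long (bond order 0.77), O2-C5 is 1.36 Å long (1.03), C9-O2 is 2.45 Å long (0.02).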